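The question is what `CCC1=C(Cl)CN=NC1` does in this step, which bonds change and how high the barrier is.

The ring holds six atoms, four carbons and two nitrogens, and it has two double bonds, one between carbons and one between nitrogens. With labels the molecule is `CC[C:7]1=[C:2](Cl)[CH2:6][N:1]=[N:4][CH2:5]1`. An ethyl group sits on C7 and a chlorine atom on C2, and these two carbons are the ends of the ring's carbon-carbon double bond. Next to C2 stands the methylene carbon C6, and next to C7 stands the methylene carbon C5. Each methylene carbon is bonded to one nitrogen, C6 to N1 and C5 to N4, and the two nitrogens are joined to each other. So the ethyl group and the chlorine atom each stand one atom away from a carbon-nitrogen bond.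

The reaction as drawn is `CC[C:7]1=[C:2](Cl)[CH2:6][N:1]=[N:4][CH2:5]1>>CC[C:7]([C:2](Cl)=[CH2:6])=[CH2:5].[N:1]#[N:4]`. The right-hand side holds two species: an open chain of four carbons, and dinitrogen made of N1 and N4. The nitrogen pair leaves the ring, so C6-N1 breaks and C5-N4 breaks. The four carbons stay connected in the order C6, C2, C7, C5, with the methylene carbons as the two ends of the chain. In the carbon chain, C6-C2 rises to a double bond, C7-C5 rises to a double bond, and C2-C7 drops to a single bond. The drawn diene thus has its double bonds at the two ends of the chain, where the ring had one at the centre. Between the nitrogens, N4-N1 rises to a triple bond. The ethyl group and the chlorine atom stay on C7 and C2, now the two inner carbons of the diene. One molecule goes in and two come out.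

Each number in a solvent rests on single points at the gas-phase geometries, in electronic energy at B3LYP-D3(BJ)/def2-SVP, and is set against the gas phase; the barrier is counted from the minimum at the reactant end of the path; up to 0.5 kcal/mol counts as about the same. The calculation gives the step a barrier of 11.2 kcal/mol in the gas phase. The conductor-like model raises the barrier by 1.9 kcal/mol in acetonitrile and raises it by 1.1 kcal/mol in toluene. SMD raises the barrier by 2.9 kcal/mol in acetonitrile and raises it by 1.8 kcal/mol in toluene. The two continuum models part most for acetonitrile: SMD gives a barrier 1.0 kcal/mol higher than the conductor-like model. Charges are IAO charges.

The labelled atoms are C2 with the chlorine atom, C7 with the ethyl group, the methylene carbons C5 and C6, and the ring nitrogens N1 and N4; at them C6-N1 and C5-N4 break, C6-C2 and C7-C5 rise to double bonds, N4-N1 rises to a triple bond and C2-C7 drops to a single bond. Signs aside, the labelled atoms bear about as much charge at the transition state as at the reactant end of the path. Take 100 steps computed alike whose labelled atoms bear about as much charge, signs aside, at the transition state: acetonitrile in the conductor-like model lowers the barrier in 54 of them, leaves it about the same in 33 and raises it in 13; this step is among the 13 with the higher barrier; in SMD acetonitrile raises this step's barrier.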